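`C[N:3]=[CH2:9].N[CH:8]([NH2:5])[CH2:2]O`

Start with what sits on the reacting atoms. In one molecule, N3 carries a methyl group and is double-bonded to C9, a bare methylene end. In the other, C8 carries two amino groups, one of them through N5, and it is joined to C2, which carries a hydroxyl group and the hydrogen H2. The step as drawn is `C[N:3]=[CH2:9].N[CH:8]([NH2:5])[CH2:2]O>>C[N:3]([CH3:9])[NH2:5].N/[CH:8]=[CH:2]\O`.

Reading across the arrow, H2 moves from C2 to C9, and the amino group of N5 moves from C8 to N3. C9-H2 and N3-N5 are the new bonds, while H2-C2 and N5-C8 break. C2-C8 rises to a double bond, and C9-N3 drops to a single bond. The methylene end has become a second methyl group on N3. At the saddle point the reacting atoms form a ring of six atoms: C9, N3, N5, C8, C2 and H2.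

The saddle point and the minima on both sides were optimised at B3LYP-D3(BJ)/def2-SVP. Every other level is a single point on that set of geometries. How far does the barrier shift on going to another level? How high is it at each one? And what separates the two sides of the step?

Barriers are counted from the separated molecules; unless something else is named they are given in electronic energy, in the gas phase, at B3LYP-D3(BJ)/def2-SVP.

The shifts come first. In the calculation, set against B3LYP-D3(BJ)/def2-SVP, B3LYP/def2-SVP//B3LYP-D3(BJ)/def2-SVP raises the barrier, counted from the separated molecules, by 6.1 kcal/mol, both in electronic energy in the gas phase.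

Then the other single point. By the calculation, set against B3LYP-D3(BJ)/def2-SVP, M06-2X/def2-TZVP//B3LYP-D3(BJ)/def2-SVP raises the barrier, counted from the separated molecules, by 8.8 kcal/mol, both in electronic energy in the gas phase.

Now the barriers themselves. As computed for this step, on the geometries optimised at B3LYP-D3(BJ)/def2-SVP, the saddle point's and those of the minima on both sides, the barrier in electronic energy above the separated molecules in the gas phase comes to 90.1 kcal/mol at B3LYP-D3(BJ)/def2-SVP, 96.2 kcal/mol at B3LYP/def2-SVP and 98.9 kcal/mol at M06-2X/def2-TZVP.

Now the two sides of the step. Between them the calculation gives a 19.3 kcal/mol reaction energy in electronic energy between the separate, relaxed molecules of the two sides at B3LYP-D3(BJ)/def2-SVP in the gas phase. Next comes a 19.1 kcal/mol reaction energy in electronic energy between the separate, relaxed molecules of the two sides at B3LYP/def2-SVP//B3LYP-D3(BJ)/def2-SVP in the gas phase. Then comes a 21.2 kcal/mol reaction energy in electronic energy between the separate, relaxed molecules of the two sides at M06-2X/def2-TZVP//B3LYP-D3(BJ)/def2-SVP in the gas phase.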